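Question: how does `[H][H]` add to `C=C(N)C1(C)OC1O` to give `C/C(N)=C(\C)OCO`, how high is the barrier, and what does the transition state look like?

The forecaster's first thought was that a six-membered cyclic transfer of both hydrogen atoms should take place. The atoms of that array can be read off the labelled reaction, `C[C:4]1([C:7](N)=[CH2:6])O[CH:2]1O.[H][H]>>C/[C:4](O[CH2:2]O)=[C:7](/N)[CH3:6]`. The new bonds are C2-Ha and C6-Hb. The bonds Ha-Hb and C2-C4 break. In the drawn structures C6-C7 drops to a single bond and C4-C7 rises to a double bond. For what comes next, partner A is `[H][H]`, which bears Ha and Hb, and partner B is `[CH2:6]=[C:7](N)[C:4]1(C)O[CH:2]1O`, which bears C2, C4, C6 and C7.

The forecaster reasoned that splitting dihydrogen with no metal at hand should be costly. It thought that two features of the substrate would soften this cost. Opening the three-membered ring while a new double bond is built was expected to release energy, and that release should bring the barrier down. The forecaster argued that the amino group on C7 would push electron density toward C6, so that C6 should readily take up one end of a polarised dihydrogen. It reasoned likewise that the two oxygen atoms on C2 would prepare that carbon to take up the other end. For the geometry, the forecaster pictured a clearly stretched dihydrogen bond, and it expected the new bond at C6 to be still long. The forecaster thought that the energy released would pull the saddle point toward the reactants, while the hard cleavage of dihydrogen should push it toward the products. The forecaster concluded that the two pulls would leave the transition state central.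

Now the calculation, geometry to begin with. The dihydrogen bond starts with Ha-Hb at 0.76 Å at the reactant end of the path, and the optimised saddle point has Ha-Hb at 1.00 Å at the transition state. On this distance, the forecast of 1.02 Å for Ha-Hb came out 0.02 Å too long, which counts as a hit. The carbon end of the array shows C6-Hb at 1.51 Å. The forecast of 1.45 Å for C6-Hb came out 0.06 Å too short, which counts as a hit. The other new bond and the ring bond appear as C2-Ha at 1.57 Å and C2-C4 at 1.83 Å.

How far have the bonds come at that point? Here charges are IAO charges and bond orders are Wiberg bond orders in the IAO basis. The two bonds that shift their order appear as C6-C7 with a bond order of 1.34 at the transition state and C4-C7 with a bond order of 1.34. For the other four bonds, on average the four forming and breaking bonds stand at 48% of their change in bond order. As to the place of the saddle point on the path, the blind forecast that the transition state would be central holds: this is a central transition state.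

The energies remain. By convention, barriers are counted from the complex of the two partners; unless something else is named they are given in electronic energy, in the gas phase, at B3LYP-D3(BJ)/def2-SVP. The step ends with a -35.5 kcal/mol reaction energy in electronic energy between the minima at the two ends of the path at B3LYP-D3(BJ)/def2-SVP in the gas phase. With larger basis sets on the same geometries the climb comes out as a 66.8 kcal/mol barrier in electronic energy above the complex of the two partners at M06-2X/def2-TZVP//B3LYP-D3(BJ)/def2-SVP in the gas phase and as a 66.0 kcal/mol barrier in electronic energy above the complex of the two partners at ωB97M-V/def2-TZVP//B3LYP-D3(BJ)/def2-SVP in the gas phase. At the level of the geometry itself the calculation finds a 59.3 kcal/mol barrier in electronic energy above the complex of the two partners at B3LYP-D3(BJ)/def2-SVP in the gas phase. Concerning this height, the blind forecast of 36.0 kcal/mol for the barrier in electronic energy above the complex of the two partners at B3LYP-D3(BJ)/def2-SVP in the gas phase came out 23.3 kcal/mol too low.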